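`Cl[C:6]([CH:8]=[CH2:4])=[CH2:5].CO/[CH:2]=[CH:7]/[N+](=O)[O-]`

Two bonds have to be made in this step, C4-C2 and C5-C7, and none is broken outright. The remaining changes are changes of bond order within the two partners. In the diene `Cl[C:6]([CH:8]=[CH2:4])=[CH2:5]`, C4-C8 drops to a single bond and C6-C5 drops to a single bond, while C8-C6 rises to a double bond. In its partner `CO/[CH:2]=[CH:7]/[N+](=O)[O-]`, C2-C7 drops to a single bond. C6 carries the chlorine atom, C2 the methoxy group and C7 the nitro group. The product `CO[C@@H:2]1[CH2:4][CH:8]=[C:6](Cl)[CH2:5][C@H:7]1[N+](=O)[O-]` is a six-membered carbocycle in which the methoxy group and the nitro group stand on neighbouring carbon atoms.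

At the saddle point the reacting atoms form a ring of six atoms, and the arrangement located is the exo one. The saddle point and the minima on both sides were optimised at B3LYP-D3(BJ)/def2-SVP, and every other level discussed below is a single point on those geometries.

What remains open is a matter of numbers. How high is the barrier of this step, and by how much does the value differ when another level is applied to the same set of structures? A convention is needed before any energy is quoted: the level is B3LYP-D3(BJ)/def2-SVP in the gas phase and the energies are given in electronic energy, unless something else is named; a barrier is counted from the separated molecules.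

The shifts are taken with the geometry's own level as the reference. Keeping the name of that level but exchanging the basis set comes to this: set against B3LYP-D3(BJ)/def2-SVP, B3LYP-D3(BJ)/6-31G(d)//B3LYP-D3(BJ)/def2-SVP moves the barrier, counted from the separated molecules, by 0.2 kcal/mol, which counts as about the same, both in electronic energy in the gas phase. Next in order of name, set against B3LYP-D3(BJ)/def2-SVP, M06-2X/6-31G(d)//B3LYP-D3(BJ)/def2-SVP raises the barrier, counted from the separated molecules, by 2.0 kcal/mol, both in electronic energy in the gas phase. With the triple-zeta basis set, set against B3LYP-D3(BJ)/def2-SVP, M06-2X/def2-TZVP//B3LYP-D3(BJ)/def2-SVP raises the barrier, counted from the separated molecules, by 6.3 kcal/mol, both in electronic energy in the gas phase. For the fourth of the single-point levels, set against B3LYP-D3(BJ)/def2-SVP, PBE0-D3(BJ)/def2-TZVP//B3LYP-D3(BJ)/def2-SVP raises the barrier, counted from the separated molecules, by 1.9 kcal/mol, both in electronic energy in the gas phase. Finally, set against B3LYP-D3(BJ)/def2-SVP, ωB97M-V/def2-TZVP//B3LYP-D3(BJ)/def2-SVP raises the barrier, counted from the separated molecules, by 7.4 kcal/mol, both in electronic energy in the gas phase.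

These five statements concern this one saddle point and these levels only, and nothing in them marks any one value as the reference for the others beyond the choice of geometry. The barriers themselves are set out in the same order of levels: with the saddle point and the minima on both sides kept as optimised at B3LYP-D3(BJ)/def2-SVP, the barrier in electronic energy above the separated molecules in the gas phase comes to 14.9 kcal/mol at B3LYP-D3(BJ)/def2-SVP, 14.7 kcal/mol at B3LYP-D3(BJ)/6-31G(d), 16.9 kcal/mol at M06-2X/6-31G(d), 21.2 kcal/mol at M06-2X/def2-TZVP, 16.8 kcal/mol at PBE0-D3(BJ)/def2-TZVP and 22.3 kcal/mol at ωB97M-V/def2-TZVP.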